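As drawn, `FC(F)(F)c1cccc([C:6]2=[CH:9][CH2:4][C:7](=[O:1])[CH2:2]2)c1>>[O+:1]#[C-:7].FC(F)(F)c1cccc([C:6]([CH:9]=[CH2:4])=[CH2:2])c1` has a carbonyl group at C7, and both carbons next to it, C2 and C4, are methylene carbons. The step drawn here, read from left to right, is a cheletropic loss of carbon monoxide from a cyclic ketone to a diene. The reactant `[O:1]=[C:7]1[CH2:4][CH:9]=[C:6](c2cccc(C(F)(F)F)c2)[CH2:2]1` is a ketone with a five-membered ring: from C2 the ring runs to C6, which carries a phenyl ring with a trifluoromethyl group meta to the point of attachment; C6 is joined by a double bond to C9, which bears one hydrogen, and C9 is bonded to C4, which completes the ring through C7. On the product side stand two molecules, `[C-:7]#[O+:1]`, built from C7 and O1, and `[CH2:4]=[CH:9][C:6](=[CH2:2])c1cccc(C(F)(F)F)c1`, an open chain of four carbons with the substituted phenyl ring on C6. Two bonds break, C4-C7 and C2-C7, and both end at the carbonyl carbon. C7-O1, drawn double in the ketone, is drawn triple in the product, with a formal positive charge on O1 and a formal negative charge on C7. C6-C2 rises to a double bond, and C4-C9 rises to a double bond. C9-C6 drops to a single bond, the central link of the diene. C2 and C4 are the outer methylene ends of that chain, C2 on C6 and C4 on C9. Every barrier is taken from the reactant at its lowest located minimum; barriers are told in electronic energy, at B3LYP-D3(BJ)/def2-SVP; every structure stays as optimised in the gas phase; a solvent model changes the energy alone. This step has a barrier of 57.0 kcal/mol in a conductor-like polarizable continuum model of acetonitrile and one of 59.0 kcal/mol in the SMD (solvation model based on density) continuum model of acetonitrile; the shift with the change of model is +2.0 kcal/mol. Taking the 453 counted steps of the class together, eight of ten shifts lie from +1.0 kcal/mol to +2.1 kcal/mol, around a median of +1.3 kcal/mol; this step, itself counted, lies within that span. Should a further step of the class come up, add 1.3 kcal/mol to its barrier in the conductor-like model of acetonitrile to estimate the one in the SMD model of acetonitrile, plus or minus 0.8 kcal/mol, the farthest that the span runs from its median; the margin takes up the spread of the shift: how near a continuum model comes to a real solvent is another matter; the margin of this class is larger than half of its median shift (0.8 kcal/mol against 1.3 kcal/mol): in eight of ten counted steps the barrier shifts the same way, by +1.0 kcal/mol at one end and +2.1 kcal/mol at the other. On the present step 57.0 kcal/mol plus 1.3 kcal/mol comes out at 58.3 kcal/mol, beside 59.0 kcal/mol computed in the SMD model of acetonitrile, and that leaves 0.7 kcal/mol, inside the margin; with nothing added the gap would be 2.0 kcal/mol.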